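`CO[C:6]1=[C:5](C)[CH2:2][S:9](=O)(=O)[CH2:3]1>>CO[C:6]([C:5](C)=[CH2:2])=[CH2:3].O=[S:9]=O`

`COC(OC)[C:6]1=[C:5](C)[CH2:2][S:9](=O)(=O)[CH2:3]1>>COC(OC)[C:6]([C:5](C)=[CH2:2])=[CH2:3].O=[S:9]=O`

The two reactions drawn here belong to one class: read from left to right, each is a cheletropic loss of sulfur dioxide from a 3-sulfolene to a diene.

The single change between the two structures is the group on C6: the methoxy member carries a methoxy group there, bonded through its oxygen, and the dimethoxymethyl member carries a dimethoxymethyl group, bonded through a carbon that bears two methoxy groups. Each reactant is a five-membered ring of C2, S9, C3, C6 and C5, with a double bond between C5 and C6, a methyl group on C5 and two oxygens on S9. C2 and C3 are methylene carbons, one on each side of the sulfur. In both reactions C2-S9 and C3-S9 break, and the ring opens. No bond forms between atoms that were unbonded. As drawn, C2-C5 rises to a double bond, C6-C3 rises to a double bond, and C5-C6 drops to a single bond. C6 keeps the same neighbours in the ring-opened chain; it lies next to C3, an atom that loses its bond to S9. The products are sulfur dioxide and an open-chain diene with methylene ends at C2 and C3, the methyl group on C5 and the varied group on C6.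

Which barrier is the lower is said only for gaps over 1.0 kcal/mol; each structure is optimised at B3LYP-D3(BJ)/def2-SVP, and the harmonic frequencies are computed on it at the same level; the numbers compared are barriers at B3LYP-D3(BJ)/def2-SVP in the gas phase; a barrier means, for both members, the height above the reactant at its lowest located minimum; a free energy here means 298.15 K and an ideal gas at 1 atm for every molecule. In electronic energy the calculation gives 17.9 kcal/mol for the methoxy member and 19.6 kcal/mol for the dimethoxymethyl member, a gap of 1.7 kcal/mol with the methoxy member as the lower. The methoxy member comes to a barrier of 16.2 kcal/mol in free energy, the dimethoxymethyl member to one of 17.3 kcal/mol; between the two lies a gap of 1.1 kcal/mol, the methoxy member being the lower. Between electronic energy and free energy the two barriers move by -1.7 kcal/mol (the methoxy member) and -2.3 kcal/mol (the dimethoxymethyl member); with its sign, as the dimethoxymethyl member's barrier less the methoxy member's, the gap reads +1.7 kcal/mol and then +1.1 kcal/mol: a move of 0.6 kcal/mol. Taking the counted pairs of the class together, 397 pairs of 293 reactions, the same change of the kind of energy moves a barrier by 2.5 kcal/mol in the median and a pair's gap by 0.4 kcal/mol, sizes without sign; eight of ten gaps move by 1.2 kcal/mol or less; counted over the 225 pairs whose gap is called in electronic energy: the same order in free energy in 179, the other order in none, too close to call in 46; this pair is among those counted. When a further pair of the class is taken up, the gap in free energy is usually found within 1.2 kcal/mol of the gap in electronic energy; a single barrier is another matter: its median move, 2.5 kcal/mol, is at least twice the gap's, 0.4 kcal/mol; none of these numbers says how accurate the harmonic treatment is. This pair's gap moves by 0.6 kcal/mol, within the 1.2 kcal/mol that eight of ten keep; the order of the two holds, with the methoxy member the lower in electronic energy as in free energy.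

How often such an estimate holds was counted on some computed cases of the class; for further cases it may hold less often.

The electronic barriers are better taken from ωB97M-V/def2-TZVP, which on the same geometries gives 31.4 kcal/mol for the methoxy member and 34.1 kcal/mol for the dimethoxymethyl member.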